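The groups on and next to the reacting atoms can be read directly from the reaction as drawn: `COC(=O)[CH:6]=[N+:1]=[N-:2].C1[CH:4]=[CH:7]1>>COC(=O)[C@@H:6]1[N:1]=[N:2][C@@H:7]2C[C@H:4]12`. The step drawn here, read from left to right, is a 1,3-dipolar cycloaddition of a diazo compound to an alkene.

On the diazo side, `COC(=O)[CH:6]=[N+:1]=[N-:2]`, the carbon end C6 bears one hydrogen and a methyl ester group, whose carbonyl carbon is bonded directly to C6. C6 is bonded in turn to N1, which carries the formal positive charge, and N1 is bonded to the terminal N2, which carries the formal negative charge. Neither nitrogen bears a substituent. On the alkene side, `C1[CH:4]=[CH:7]1`, C4 and C7 are joined by the double bond. Each of them bears one hydrogen, and each is bonded to the same methylene carbon, which closes a three-membered ring. That methylene carbon is the one group next to both alkene carbons. As drawn, C4 and C7 carry the same groups, and the labels alone tell them apart. The ester group has no counterpart on the alkene.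

Two bonds form in this step. C6-C4 is a new bond between the carbon end of the diazo compound and one alkene carbon, and N2-C7 is a new bond between the terminal nitrogen and the other alkene carbon. C6-N1 drops to a single bond, and C4-C7 drops to a single bond. The link between N1 and N2 is drawn as a double bond on both sides of the arrow, and the formal charges on these two atoms are gone in the product.

The product, `COC(=O)[C@@H:6]1[N:1]=[N:2][C@@H:7]2C[C@H:4]12`, holds a five-membered ring made of C6, N1, N2, C7 and C4. The three-membered ring of the alkene remains, fused to the new ring at the bond between C4 and C7, with the methylene carbon as its third atom. C6 now bears four different groups: hydrogen, the methyl ester group, N1 and C4. The drawing gives C6, C7 and C4 each a defined configuration.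

The drawn structures fix which atoms end up bonded; they assign no sequence and no energy to these changes. At the saddle point, the reacting atoms form a ring of five atoms. A path was followed from that saddle point down to both of its ends.

At B3LYP-D3(BJ)/def2-SVP in the gas phase: electronic energies, counted from the complex of the two partners; a bond's progress is the share made of its change in Wiberg bond order between the path's two ends. 13.4 kcal/mol up to the saddle point, -46.9 kcal/mol from end to end of the path. The saddle point has C6-C4 at 2.28 Å (bond order 0.29) and N2-C7 at 2.32 Å (bond order 0.26). 27%: so far, on the mean, the two forming bonds have come at the saddle point; over 657 steps of the class, computed alike, the median is 34%, and the middle eight tenths run from 27% to 39%: this step lies at the lower edge of that span, within a point of its end. These steps split at their median reaction energy, -23.3 kcal/mol: the more downhill half has its saddle points at a median of 32%, the other half at 37%: in this class the bonds have come less far at the saddle points of the more downhill steps; this step is of the more downhill half. Three classes, computed alike and ordered by their median reaction energies, each with that median and, behind it, the median of how far the bonds have come at its saddle points: 410 steps of the kind a 1,3-dipolar cycloaddition of a nitrile sulfide to an alkene: -33.6 kcal/mol, 27%; this step's own class, 657 steps: -23.3 kcal/mol, 34%; 58 steps of the kind a 1,5-electrocyclisation of a vinyldiazo compound to a 3H-pyrazole: -2.4 kcal/mol, 41%. Eight of ten or more of the steps of this step's class keep within 7 points of its median; allow for as much on a next step of the class; less far the more downhill that next step is. At the more reliable ωB97M-V/def2-TZVP the median reaction energy for this step's class would be about -31 kcal/mol in place of -23.3 kcal/mol. At ωB97M-V/def2-TZVP the median reaction energy for the 1,3-dipolar cycloaddition of a nitrile sulfide to an alkene would be about -44 kcal/mol in place of -33.6 kcal/mol. At ωB97M-V/def2-TZVP the median reaction energy for the 1,5-electrocyclisation of a vinyldiazo compound to a 3H-pyrazole would be about -9 kcal/mol in place of -2.4 kcal/mol.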